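`CC(C)[NH+:6]([O-:5])[CH:1](C)C`

Two bonds carry this reaction: C1-O5 forms and C1-N6 breaks. The reactant is `CC(C)[NH+:6]([O-:5])[CH:1](C)C`, the product `CC(C)[NH:6][O:5][CH:1](C)C`.

What do the drawn structures show? In the reactant, N6 bears a formal positive charge and holds four partners: two isopropyl carbons, one hydrogen and O5. O5 bears the formal negative charge and is bonded to N6 alone. C1 is the central carbon of one isopropyl group, attached to N6. In the product, both formal charges are gone. C1 is attached to O5, and O5 now stands between N6 and C1. The bond between N6 and O5 is drawn single on both sides, and the other isopropyl group and the hydrogen stay on N6. So C1 moves from one atom to its direct neighbour.

Three questions are open. Where do C1, O5 and N6 stand at the two ends of the stretch in which the bonds change? Where on that stretch does the transition state lie? How high is the barrier?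

Two conventions are needed along the way. Throughout, by bond order is meant the Wiberg bond order in the IAO basis. Also, energies are given in electronic energy at B3LYP-D3(BJ)/def2-SVP in the gas phase, unless something else is named, and a barrier is counted from the minimum at the reactant end of the path.

Does the migration pass through any resting place between reactant and product? In the calculation, the path runs in one stage.

Now to the reactant end of the stretch, where the things to look at are the distance from C1 to each of its two partners and the energy. The computed path has this: 4% into the stretch of the path in which the bonds change, the electronic energy at B3LYP-D3(BJ)/def2-SVP in the gas phase stands at 43.6 kcal/mol above the minimum at the reactant end of the path; C1-O5 is 2.07 Å long (bond order 0.06), C1-N6 is 1.74 Å long (0.76).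

Where is the top of the path? According to the computed path, the transition state lies at 33% of the stretch of the path in which the bonds change. As for its character, judged by how far the bond changes have come, the transition state is central.

How far along the stretch does each of the two bonds reach its midpoint? For the bond to nitrogen, C1-N6 is half changed at 33% of the stretch of the path in which the bonds change. For the bond to oxygen, C1-O5 is half changed at 45% of that stretch.

Next, the product side of the stretch. The same two distances and bond orders are worth reading again there, along with the energy. On the computed path, 79% into the stretch of the path in which the bonds change, the electronic energy at B3LYP-D3(BJ)/def2-SVP in the gas phase stands at 33.0 kcal/mol above the minimum at the reactant end of the path; C1-O5 is 1.74 Å long (bond order 0.79), C1-N6 is 2.03 Å long (0.07).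

What remains is the height of the climb. The optimised saddle point corresponds to a 54.9 kcal/mol barrier in electronic energy above the minimum at the reactant end of the path at B3LYP-D3(BJ)/def2-SVP in the gas phase. A single-point energy on the same geometries yields a 56.0 kcal/mol barrier in electronic energy above the minimum at the reactant end of the path at ωB97M-V/def2-TZVP//B3LYP-D3(BJ)/def2-SVP in the gas phase.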